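Look first at the reacting atoms in this reaction: `[c:9]1(c2sccc2cc(C/C=C\c2cc(OC)c(OC)c(c2)OC)c1)[O-:3].C[CH2:5][Br:2]>>s1c2c(cc1)cc(c[c:9]2[O:3][CH2:5]C)C/C=C\c1cc(OC)c(OC)c(OC)c1.[Br-:2]`. What sits on them? O3 carries the negative charge and is bonded to the ring carbon C9, in the fused ring system that holds the sulfur. C5 is a methylene carbon that bears Br2 and a methyl group. You will also see three methoxy groups on a second ring, which a carbon chain links to the ring that carries O3.

Which bonds have to change? The O3-C5 bond forms and C5-Br2 breaks, leaving you with bromide and an ethyl group on O3.

In kind, the step is an SN2 attack on an alkyl halide by an aryloxide.

What would you expect from the structures alone? The forecaster pictured O3 attacking C5 from the side opposite Br2. It reasoned that ion-dipole attraction would offset much of the intrinsic barrier. It also reasoned that counting free energy from separated molecules would add an entropic penalty for joining two species into one. The forecaster reasoned that a step giving off energy should have a somewhat early transition state. It argued that a weak delocalized nucleophile would keep that transition state from being very early. It expected C5-Br2 to be stretched and O3-C5 to be well above its final length.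

Now compare the pictures. On the two sides of the step, the computation finds a C5-Br2 distance of 1.98 Å at the start of the path and O3-C5 at 1.43 Å at the product end. And between them? The optimised saddle point has 2.08 Å for O3-C5 and 2.42 Å for C5-Br2 in the transition state. For the bond to oxygen, the guess of 2.00 Å for O3-C5 is 0.08 Å shorter than the calculated value. The guess of 2.35 Å for C5-Br2 is 0.07 Å shorter than the calculated value.

How far have these bonds changed? GFN2-xTB gave charges and Wiberg bond orders. You can read off an O3-C5 bond order of 0.32 at the saddle point and a C5-Br2 bond order of 0.53. On the ring side of O3 stands a C9-O3 bond order of 1.32.

Which partner gives electrons? The substrate has given up charge at the saddle point, and the bromoethane has taken up charge at the transition state.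

How high is the step, then?

The energies and structures come from the neural network potential OrbMol v2.

Gas-phase free energy (Grimme's treatment of low modes, 298 K, 1 atm) is meant, counted from the separate molecules, unless noted.

For this step the calculation gives a barrier that comes to 16.1 kcal/mol. The blind guess of 15.0 kcal/mol for the barrier lies 1.1 kcal/mol under the calculated value. The path was followed from one initial conformer.

And where does the step end? The two sides are separated by a reaction energy of -9.4 kcal/mol between the separate, relaxed molecules of both sides. The potential stands in for ωB97M-V/def2-TZVPD.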